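The forecaster pictured a single cyclic move on seeing `CC[CH:9](CC)[S:5][S@:7](C)=[O:1]>>CC[C:9](CC)=[S:5].C[S:7][OH:1]`. The step drawn here, read from left to right, is a syn elimination of a thiosulfinate over five centres, giving a thiocarbonyl compound and a sulfenic acid. Before trusting that picture, one has to read the structures. S7 carries O1 and a methyl group, S5 links S7 to C9, and C9 carries H9 and two ethyl groups. As drawn, H9-O1 forms, H9-C9 and S5-S7 break, C9-S5 rises to a double bond and S7-O1 drops to a single bond. S7 leaves with O1 and H9 in the sulfenic acid, and C9 stays with S5 in the thiocarbonyl compound.

Which atom moves toward which? The forecaster reasoned that O1 would reach back to take H9, and that the electrons left on C9 would build the new double bond to S5. How high should that cost be? The forecaster judged the S5-S7 bond weak and long, and it expected that bond to cost less to break than the carbon-sulfur bond of a sulfoxide. The forecaster thought the thiocarbonyl product a relatively unstable group, and it reasoned that this would keep the barrier from being very low. It concluded that the barrier would lie somewhat under that of a sulfoxide. What should the saddle point look like? The forecaster expected H9 to stand roughly midway between C9 and O1. It expected the soft S5-S7 bond to stretch easily. The forecaster concluded that neither reactant nor product would dominate, and that the transition state would be central.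

Each of those claims needs a number, and an energy needs a convention: what follows is electronic energy at ωB97M-V/def2-TZVP on geometries from B3LYP-D3(BJ)/def2-SVP in the gas phase, with each barrier counted from the minimum at the reactant end of the path, wherever nothing else is named. How high is the climb? The calculation gives a 27.9 kcal/mol barrier in electronic energy above the minimum at the reactant end of the path at ωB97M-V/def2-TZVP//B3LYP-D3(BJ)/def2-SVP in the gas phase. The blind forecast of 30.0 kcal/mol for the barrier in electronic energy above the minimum at the reactant end of the path at ωB97M-V/def2-TZVP//B3LYP-D3(BJ)/def2-SVP in the gas phase turned out 2.1 kcal/mol too high. What about the other end of the path? Its energy comes to a 10.9 kcal/mol reaction energy in electronic energy between the minima at the two ends of the path at ωB97M-V/def2-TZVP//B3LYP-D3(BJ)/def2-SVP in the gas phase.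

Now H9-C9, whose stretch means nothing without a starting point. The optimised structures have an H9-C9 distance of 1.11 Å at the reactant end of the path and an H9-C9 distance of 1.36 Å at the transition state. The forecast of 1.35 Å for H9-C9 turned out 0.01 Å too short, which counts as a hit. Where has the hydrogen got to on the oxygen side? The saddle point has an H9-O1 distance of 1.24 Å, and the path ends with an H9-O1 distance of 0.97 Å at the product end of the path. The same question goes to the sulfur-sulfur bond. S5-S7 opens with an S5-S7 distance of 2.23 Å at the reactant end of the path and arrives at an S5-S7 distance of 2.61 Å at the transition state. The forecast of 2.50 Å for S5-S7 turned out 0.11 Å too short, which counts as a hit.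

How much bonding remains takes a measure of its own. In what follows, the charges are IAO charges and the bond orders are of Wiberg's kind, in the IAO basis, at B3LYP-D3(BJ)/def2-SVP. For H9 itself the calculation finds an H9-C9 bond order of 0.43 at the transition state and an H9-O1 bond order of 0.45. Along the path H9-C9 and H9-O1 change together. The bond order of H9-C9 at the transition state, 0.43, and that of S5-S7, 0.39, are about the same. What of the two bonds that stay? The saddle point holds a C9-S5 bond order of 1.34 at the transition state and an S7-O1 bond order of 1.10.

Has charge shifted as well? On O1 the path goes from -0.80 e on O1 at the reactant end of the path to -0.65 e on O1 at the transition state. S7 carries 0.96 e on S7 at the reactant end of the path and 0.68 e on S7 at the transition state. H9 carries 0.14 e on H9 at the reactant end of the path and 0.23 e on H9 at the transition state.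

How much of each change is done at the saddle point? In turn, H9-C9 stands at 53% of its change in bond order, H9-O1 stands at 51% of its change in bond order and S5-S7 stands at 49% of its change in bond order. The three forming and breaking bonds have made 51% of their change in bond order on average. The blind forecast that the transition state would be central holds: the saddle point is central.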